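Before any energy, what can the drawing itself tell us? Every member starts from the same nitrone, `[CH2:6]=[N+:8]([O-:2])c1ccccc1`. Its carbon C6 is a methylene end, its nitrogen N8 bears the phenyl ring, and its oxygen O2 carries the negative formal charge. Four alkene partners meet it: `[CH2:4]=[CH:1]OC`, `[CH2:4]=[CH:1][N+](=O)[O-]`, `[CH2:4]=[CH:1]C=O` and `[CH2:4]=[CH:1]C(F)(F)F`. In each of them C4 is a methylene end, and C1 bears one hydrogen and the group that varies. That group is the methoxy group, the nitro group, the formyl group or the trifluoromethyl group, and it sits directly on a reacting atom. Nothing varies at C4, C6, N8 or O2.

What joins C1 to its group? Oxygen does in the methoxy member, nitrogen in the nitro member, and carbon in the formyl and trifluoromethyl members. The drawings also allow a second grouping. In the nitro and formyl members, the atom on C1 has a double bond to oxygen, and in the methoxy and trifluoromethyl members it has none.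

What has to happen is the same throughout. The methoxy member as drawn runs `c1ccc([N+:8](=[CH2:6])[O-:2])cc1.CO[CH:1]=[CH2:4]>>CO[C@H:1]1[O:2][N:8](c2ccccc2)[CH2:6][CH2:4]1`. C6-C4 forms and O2-C1 forms, C6-N8 drops to a single bond, and C4-C1 drops to a single bond. The product has a five-membered ring of C1, O2, N8, C6 and C4, with the varied group on C1, next to O2.

What does the group on C1 do to the barrier? The forecaster reasoned that the nitro group would be the most powerful acceptor here and should give the lowest barrier. It reasoned that the formyl group would be a weaker conjugating acceptor and that it should come second. The forecaster judged that the methoxy group would reverse the electronic pairing and that it should come third. The forecaster expected that the trifluoromethyl group would withdraw only inductively and that the alkene would be poorly activated in either direction; it concluded that this member would have the highest barrier.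

Testing that takes barriers, and a stated way of counting them. What follows is electronic energy at ωB97M-V/def2-TZVP on geometries from B3LYP-D3(BJ)/def2-SVP in the gas phase, with each barrier counted from the separated molecules, wherever nothing else is named. Each member's transition state is the endo one; the exo paths are not compared here. On the barriers themselves, the blind forecast that the barriers would rise in the order the nitro member, the formyl member, the methoxy member and the trifluoromethyl member holds as far as the calculation tells them apart: in rising order of the barrier in electronic energy above the separated molecules at ωB97M-V/def2-TZVP//B3LYP-D3(BJ)/def2-SVP in the gas phase: the nitro member, 4.8 kcal/mol, and the formyl member, 5.8 kcal/mol, about the same; the trifluoromethyl member, 7.9 kcal/mol, and the methoxy member, 8.7 kcal/mol, about the same.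

How wide is the whole series? The calculation spans a range of 3.9 kcal/mol between the lowest and the highest value of the barrier in electronic energy above the separated molecules at ωB97M-V/def2-TZVP//B3LYP-D3(BJ)/def2-SVP in the gas phase in the series. Is that width tied to one functional? The functional of the geometries gives a range of 5.0 kcal/mol between the lowest and the highest value of the barrier in electronic energy above the separated molecules at B3LYP-D3(BJ)/def2-SVP in the gas phase in the series.

An order of barriers still leaves open what else differs from member to member, and each candidate has to be asked about by itself. Start with the reaction energy. In rising order of the reaction energy in electronic energy between the separate, relaxed molecules of the two sides at ωB97M-V/def2-TZVP//B3LYP-D3(BJ)/def2-SVP in the gas phase: the methoxy member, -43.4 kcal/mol; the nitro member, -41.9 kcal/mol; the trifluoromethyl member, -39.3 kcal/mol; the formyl member, -37.3 kcal/mol. Does the reaction energy go along with the barrier here? Among the four members, in three of the four pairs that differ in both, the lower barrier in electronic energy above the separated molecules at ωB97M-V/def2-TZVP//B3LYP-D3(BJ)/def2-SVP in the gas phase goes with the higher reaction energy between the separate, relaxed molecules of the two sides, in the other one with the lower.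

The distances at the transition state come next. Take C6-C4, the new carbon-carbon bond. In rising order of the length of C6-C4 at the transition state: the formyl member, 2.08 Å, and the nitro member, 2.08 Å, about the same; the methoxy member, 2.14 Å, and the trifluoromethyl member, 2.15 Å, about the same. Does this distance go along with the barrier? Among the four members, in every pair that differs in both, the lower barrier in electronic energy above the separated molecules at ωB97M-V/def2-TZVP//B3LYP-D3(BJ)/def2-SVP in the gas phase goes with the shorter C6-C4 distance at the transition state.

The other new bond is O2-C1. In rising order of the length of O2-C1 at the transition state: the trifluoromethyl member, 2.21 Å; the nitro member, 2.28 Å; the methoxy member, 2.37 Å, and the formyl member, 2.39 Å, about the same. Does this second distance go along with the barrier? Among the four members, in two of the three pairs that differ in both, the lower barrier in electronic energy above the separated molecules at ωB97M-V/def2-TZVP//B3LYP-D3(BJ)/def2-SVP in the gas phase goes with the longer O2-C1 distance at the transition state, in the other one with the shorter: the two do not go one way together; in one further pair the barrier differs though that distance does not.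

The next quantity is the bond order. By bond order is meant the Wiberg bond order in the IAO basis, at B3LYP-D3(BJ)/def2-SVP. Where on the path do these transition states stand? The transition state is early in all four members. How far have the two new bonds come? On average the two forming bonds stand at 32% of their change in bond order at the transition state of the methoxy member, and on average the two forming bonds stand at 33% of their change in bond order at the transition state of the nitro member. On average the two forming bonds stand at 32% of their change in bond order at the transition state of the formyl member, and on average the two forming bonds stand at 33% of their change in bond order at the transition state of the trifluoromethyl member.

Which of the two has come further? C6-C4 is further along than O2-C1 at the transition state of the methoxy member, and C6-C4 is further along than O2-C1 at the transition state of the nitro member. At the transition state of the formyl member, C6-C4 is further along than O2-C1.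

How evenly do the two change? In rising order of the synchronicity at the transition state: the formyl member, 0.64, and the nitro member, 0.68, about the same; the methoxy member, 0.74; the trifluoromethyl member, 0.84.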